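Set the trifluoromethyl member, `COC(=O)[C:9](C)=[N+:5]=[N-:1].FC(F)(F)[C:6]#[N:4]>>COC(=O)[C@:9]1(C)[N:5]=[N:1][N:4]=[C:6]1C(F)(F)F`, beside the propyl member, `COC(=O)[C:9](C)=[N+:5]=[N-:1].CCC[C:6]#[N:4]>>CCC[C:6]1=[N:4][N:1]=[N:5][C@@:9]1(C)C(=O)OC`. In both, the same diazo ester, `COC(=O)[C:9](C)=[N+:5]=[N-:1]`, meets a nitrile, and the only difference between them is the group on the nitrile carbon C6. The drawn change is a ring closure across the two partners: the diazo carbon C9 bonds to C6, and the terminal nitrogen N1 bonds to the nitrile nitrogen N4. Two bonds form, C9-C6 and N1-N4, in the same step, and the reacting atoms C9, N5, N1, N4 and C6 form a ring of five atoms at the transition state. In the drawn product C9-N5 drops to a single bond, and the triple bond C6-N4 of the nitrile appears as a double bond of the ring. C9 becomes a ring carbon that carries the methyl group and the ester group.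

The two remaining members, the methoxymethyl member, `COC(=O)[C:9](C)=[N+:5]=[N-:1].COC[C:6]#[N:4]>>COC[C:6]1=[N:4][N:1]=[N:5][C@:9]1(C)C(=O)OC`, and the 1,3-dioxolan-2-yl member, `COC(=O)[C:9](C)=[N+:5]=[N-:1].C1COC([C:6]#[N:4])O1>>COC(=O)[C@@:9]1(C)[N:5]=[N:1][N:4]=[C:6]1C1OCCO1`, share all of this. The diazo partner stays the same throughout. What varies sits directly on a reacting atom: in each member the group is bound to C6 through a carbon. That carbon carries three fluorine atoms in the trifluoromethyl member and two oxygen atoms in the 1,3-dioxolan-2-yl member, where it stands between the two oxygens of a five-membered ring. It carries one oxygen atom in the methoxymethyl member, and only carbon and hydrogen in the propyl member. Grouped by that carbon, three members bear an atom other than carbon and hydrogen on it, and the propyl member stands alone.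

How high is the barrier for each member, and which other quantity changes along with it? Unless something else is named, an energy here is an electronic energy at ωB97M-V/def2-TZVP on geometries from B3LYP-D3(BJ)/def2-SVP in the gas phase and a barrier is counted from the separated molecules. In the calculation, in rising order of the barrier in electronic energy above the separated molecules at ωB97M-V/def2-TZVP//B3LYP-D3(BJ)/def2-SVP in the gas phase: the trifluoromethyl member, 15.9 kcal/mol; the 1,3-dioxolan-2-yl member, 19.4 kcal/mol; the methoxymethyl member, 22.5 kcal/mol; the propyl member, 24.4 kcal/mol. Across the four members the computed barriers span a range of 8.5 kcal/mol between the lowest and the highest value of the barrier in electronic energy above the separated molecules at ωB97M-V/def2-TZVP//B3LYP-D3(BJ)/def2-SVP in the gas phase in the series.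

Now the reaction energies of the four ring closures. In rising order of the reaction energy in electronic energy between the separate, relaxed molecules of the two sides at ωB97M-V/def2-TZVP//B3LYP-D3(BJ)/def2-SVP in the gas phase: the trifluoromethyl member, -15.0 kcal/mol; the 1,3-dioxolan-2-yl member, -13.1 kcal/mol; the methoxymethyl member, -9.9 kcal/mol; the propyl member, -7.1 kcal/mol. Does the reaction energy go along with the barrier here? Among the four members, the reaction energy between the separate, relaxed molecules of the two sides rises with the barrier in electronic energy above the separated molecules at ωB97M-V/def2-TZVP//B3LYP-D3(BJ)/def2-SVP in the gas phase.

The next quantity belongs to the transition state: the distance across the forming N1-N4 bond. In rising order of the length of N1-N4 at the transition state: the propyl member, 2.17 Å, and the methoxymethyl member, 2.18 Å, about the same; the 1,3-dioxolan-2-yl member, 2.24 Å, and the trifluoromethyl member, 2.25 Å, about the same. Does the N1-N4 distance at the transition state go along with the barrier? Among the four members, in every pair that differs in both, the lower barrier in electronic energy above the separated molecules at ωB97M-V/def2-TZVP//B3LYP-D3(BJ)/def2-SVP in the gas phase goes with the longer N1-N4 distance at the transition state; in two further pairs the barrier differs though that distance does not.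

The other forming bond, C9-C6, comes next. The optimised structures have a C9-C6 distance of 2.00 Å at the transition state of the trifluoromethyl member and a C9-C6 distance of 1.99 Å at the transition state of the propyl member. The two remaining members show a C9-C6 distance of 1.97 Å at the transition state of the 1,3-dioxolan-2-yl member and a C9-C6 distance of 1.98 Å at the transition state of the methoxymethyl member.

How far along the path do these geometries stand? Bond orders are Wiberg bond orders in the IAO basis, at B3LYP-D3(BJ)/def2-SVP. The transition state is early in all four members. Computed progress puts it in figures: the two forming bonds have made 37% of their change in bond order on average at the transition state of the trifluoromethyl member, and the two forming bonds have made 39% of their change in bond order on average at the transition state of the propyl member. For the two remaining members, the two forming bonds have made 38% of their change in bond order on average at the transition state of the 1,3-dioxolan-2-yl member, and the two forming bonds have made 40% of their change in bond order on average at the transition state of the methoxymethyl member.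

Which of the two new bonds has come further? C9-C6 is further along than N1-N4 at the transition state of the trifluoromethyl member, and at the transition state of the 1,3-dioxolan-2-yl member, N1-N4 is less advanced than C9-C6.

How evenly do the two new bonds change across the group? The optimised structures show a synchronicity of 0.77 at the transition state of the trifluoromethyl member and a synchronicity of 0.78 at the transition state of the 1,3-dioxolan-2-yl member. For the two remaining members the values are a synchronicity of 0.81 at the transition state of the methoxymethyl member and a synchronicity of 0.82 at the transition state of the propyl member.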